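The bonds to be made and broken go by their atom labels in this drawing: `[CH2:8]=[N+:2]=[N-:5].COC(=O)[C:1](SC)=[CH2:6]>>COC(=O)[C@:1]1(SC)[CH2:8][N:2]=[N:5][CH2:6]1`. The step drawn here, read from left to right, is a 1,3-dipolar cycloaddition of a diazo compound to an alkene.

On the left stands diazomethane, `[CH2:8]=[N+:2]=[N-:5]`, a chain of three heavy atoms: C8, N2 and N5. C8 is a methylene end, N2 is the middle nitrogen with a formal plus charge, and N5 is the end nitrogen with a formal minus charge. Beside it stands the alkene `[CH2:6]=[C:1](SC)C(=O)OC`, whose double bond runs from C1 to the methylene end C6. On the right stands the product, `COC(=O)[C:1]1(SC)[CH2:8][N:2]=[N:5][CH2:6]1`. Walk around its ring of five atoms and you pass C1, C8, N2, N5 and C6, then return to C1.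

Two bonds form. C8-C1 joins the carbon of the diazo compound to the substituted carbon of the alkene. N5-C6 joins the end nitrogen to the methylene end of the alkene. Nothing breaks outright as drawn. C8-N2 drops to a single bond, and C1-C6 drops to a single bond. N2-N5 is drawn as a double bond on each side of the arrow, and the formal charges on N2 and N5 are gone in the product.

Now for what a synthetic chemist looks at on the reacting atoms. C1 carries two groups: a methyl ester group, attached through its carbonyl carbon, and a methylthio group, attached through sulfur. Both groups stay on C1 in the product, and C1 has no hydrogen on either side of the arrow. C6 carries two hydrogens and no other group, and the same goes for C8. N2 and N5 carry no substituents at all. In the product, C8 is next to N2 and C6 is next to N5, and these two methylene groups both connect to C1. At the saddle point, the reacting atoms C8, C1, C6, N5 and N2 form a ring of five atoms.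

Counted from the complex of the two partners, the energies are electronic, at B3LYP-D3(BJ)/def2-SVP in the gas phase; how far a bond has come is measured by the share made of its change in Wiberg bond order from end to end of the path. 15.3 kcal/mol up to the saddle point, -26.0 kcal/mol from end to end of the path. The saddle point has C8-C1 at 2.27 Å (bond order 0.33) and N5-C6 at 2.12 Å (bond order 0.39). 36%: so far, on the mean, the two forming bonds have come at the saddle point; over 657 steps of the class, computed alike, the median is 34%, and the middle eight tenths run from 27% to 39%: this step lies inside that span. These steps split at their median reaction energy, -23.3 kcal/mol: the more downhill half has its saddle points at a median of 32%, the other half at 37%: in this class the bonds have come less far at the saddle points of the more downhill steps; this step is of the more downhill half. Its class beside two others computed alike, in the order of their median reaction energies; each gives that median and the median of how far the bonds have come at the saddle points: 258 steps of the kind a 1,3-dipolar cycloaddition of an azomethine ylide to an alkene: -43.0 kcal/mol, 27%; this step's own class, 657 steps: -23.3 kcal/mol, 34%; 71 steps of the kind a 1,3-dipolar cycloaddition of nitrous oxide to an alkene: +0.9 kcal/mol, 42%. A next step of this step's class has 7 points to allow for around the class's median: eight of ten or more of its steps keep within that; less far the more downhill that next step is. With the geometries unchanged, a better level, ωB97M-V/def2-TZVP, gives this step a reaction energy of -33.4 kcal/mol. At ωB97M-V/def2-TZVP the median reaction energy for this step's class would be about -31 kcal/mol in place of -23.3 kcal/mol. At ωB97M-V/def2-TZVP the median reaction energy for the 1,3-dipolar cycloaddition of an azomethine ylide to an alkene would be about -52 kcal/mol in place of -43.0 kcal/mol. At ωB97M-V/def2-TZVP the median reaction energy for the 1,3-dipolar cycloaddition of nitrous oxide to an alkene would be about -5 kcal/mol in place of +0.9 kcal/mol, so over half of the steps counted for it are downhill, not uphill.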